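Start with what you can read off the drawing. In `CC(=O)/[CH:3]=[N+:1](\C)[CH2-:2]` C3 carries an acetyl group and a hydrogen, N1 carries a methyl group, and C2 is a bare methylene end. The double bond lies between C3 and N1, and C2 sits on the other side of N1. In `CC(C)[C:5]#[CH:7]` C5 carries an isopropyl group and C7 carries a hydrogen.

How can these two molecules join? There are two ways. On the substituted carbon at substituted carbon path, `CC(=O)/[CH:3]=[N+:1](\C)[CH2-:2].CC(C)[C:5]#[CH:7]>>CC(=O)[C@H:3]1[N:1](C)[CH2:2][CH:7]=[C:5]1C(C)C`, C3-C5 forms and C2-C7 forms. On the substituted carbon at unsubstituted carbon path, `C/[N+:1]([CH2-:2])=[CH:3]\[C:8](C)=O.CC(C)[C:5]#[CH:7]>>CC(C)[C:5]1=[CH:7][C@@H:3]([C:8](C)=O)[N:1](C)[CH2:2]1`, C3-C7 forms and C2-C5 forms. The products, `CC(=O)[C@@H:3]1[C:5](C(C)C)=[CH:7][CH2:2][N:1]1C` and `C[C:8](=O)[C@@H:3]1[CH:7]=[C:5](C(C)C)[CH2:2][N:1]1C`, each have a five-membered ring with one nitrogen. Both keep the acetyl group on C3 and the methyl group on N1. What separates them? The isopropyl group stands next to C3 in the first product and next to C2 in the second.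

What would a forecaster say from the structures alone? The forecaster reasoned that the acetyl group would drain electron density from C3, which would leave C2 as the nucleophilic end and C3 as the electrophilic end. The forecaster thought that the isopropyl group would push density toward C7, which would make C7 the nucleophilic carbon and C5 the acceptor. Pairing nucleophile with electrophile should then join C2 to C5 and C3 to C7. The forecaster argued that the opposite pairing would mismatch both ends. The acetyl and isopropyl groups should also raise the barrier by standing side by side on C3 and C5. The forecaster expected that the substituted carbon at unsubstituted carbon path would have the lower barrier.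

The setting, unless another is named: electronic energy, ωB97M-V/def2-TZVP//B3LYP-D3(BJ)/def2-SVP, the gas phase, with a barrier measured from the separated molecules. The blind forecast that the substituted carbon at unsubstituted carbon path would have the lower barrier does not hold: the barrier in electronic energy above the separated molecules at ωB97M-V/def2-TZVP//B3LYP-D3(BJ)/def2-SVP in the gas phase on the substituted carbon at unsubstituted carbon path, 5.7 kcal/mol, and that on the substituted carbon at substituted carbon path, 5.0 kcal/mol, are about the same.

How far apart are the two barriers? The barrier in electronic energy above the separated molecules at ωB97M-V/def2-TZVP//B3LYP-D3(BJ)/def2-SVP in the gas phase of the substituted carbon at substituted carbon path and that of the substituted carbon at unsubstituted carbon path lie 0.7 kcal/mol apart, which counts as about the same. The substituted carbon at substituted carbon path and the substituted carbon at unsubstituted carbon path lie too close to name a winner.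

Now look at the two transition states themselves. Both have the s-cis shape, with the oxygen of the non-reacting carbonyl group on the same side of its bond to C3 as the double bond C3-N1. By bond order is meant the Wiberg bond order in the IAO basis, by charge the IAO charge, at B3LYP-D3(BJ)/def2-SVP. Where along the path do you meet them? The transition state is early in both paths. The two paths are about the same in the mean share of their change in bond order that the two forming bonds have made and the charge on C3, all at the transition state.

So where do you find a difference? Turn to the synchronicity, where the synchronicity at the transition state of the substituted carbon at unsubstituted carbon path, 0.89, is larger than that at the transition state of the substituted carbon at substituted carbon path, 0.79.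

Next, take the charges on the carbons that bond to each other, one path at a time. You find C2 with a charge of -0.20 e at the transition state of the substituted carbon at substituted carbon path, C5 with a charge of -0.05 e and C7 with a charge of -0.27 e. The rival path shows C2 with a charge of -0.22 e at the transition state of the substituted carbon at unsubstituted carbon path, C5 with a charge of -0.07 e and C7 with a charge of -0.26 e.

And what about the two products? The reaction energy in electronic energy between the separate, relaxed molecules of the two sides at ωB97M-V/def2-TZVP//B3LYP-D3(BJ)/def2-SVP in the gas phase on the substituted carbon at unsubstituted carbon path, -74.7 kcal/mol, is higher than that on the substituted carbon at substituted carbon path, -75.8 kcal/mol.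

Finally, the barrier in electronic energy above the separated molecules at B3LYP-D3(BJ)/def2-SVP in the gas phase on the substituted carbon at substituted carbon path, 1.2 kcal/mol, is lower than that on the substituted carbon at unsubstituted carbon path, 2.9 kcal/mol.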